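Start at the reactant end of the path, with both molecules as drawn. On your left stands `[S-][N+]#Cc1ccccc1`, on your right `C/C=C\OC(F)(F)F`, and the step you are going to follow is `c1ccc([C:9]#[N+:6][S-:8])cc1.C/[CH:5]=[CH:2]\OC(F)(F)F>>C[C@H:5]1[S:8][N:6]=[C:9](c2ccccc2)[C@H:2]1OC(F)(F)F`. As drawn, from left to right, this step is a 1,3-dipolar cycloaddition of a nitrile sulfide to an alkene.

Take the labelled atoms one at a time. In the left-hand molecule, the chain of C9, N6 and S8 is the part to watch: C9 bears the phenyl ring and is drawn triple-bonded to N6, and N6 is joined to S8. N6 carries a formal plus charge and S8 a formal minus charge. In the right-hand molecule, C2 and C5 are joined by a double bond. C5 bears a methyl group, and C2 bears the oxygen of the trifluoromethoxy group.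

Now read the other side of the arrow. The product, `C[C@H:5]1[S:8][N:6]=[C:9](c2ccccc2)[C@H:2]1OC(F)(F)F`, holds a ring of five atoms beside its phenyl ring. C9 is bonded to C2 and S8 is bonded to C5, so two bonds form: C9-C2 and S8-C5. N6 stands in the ring between S8 and C9. C2-C5 drops to a single bond, and C9-N6 is drawn as a double bond on this side. The phenyl ring stays on C9, the methyl group stays on C5, and the trifluoromethoxy group stays on C2. Both C2 and C5 are drawn as stereocentres in the product.

You need two conventions for the walk along the path. Unless something else is named, an energy here is an electronic energy at B3LYP-D3(BJ)/def2-SVP in the gas phase and a barrier is counted from the complex of the two partners. The bond orders are of Wiberg's kind, in the IAO basis.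

Keep your eyes on the pair C9 and C2 and on the pair S8 and C5. 25% into the stretch of the path in which the bonds change, the electronic energy at B3LYP-D3(BJ)/def2-SVP in the gas phase stands at 15.6 kcal/mol above the complex of the two partners; C9-C2 is 2.39 Å long (bond order 0.15), S8-C5 is 2.75 Å long (0.16).

Where does the transition state lie? The transition state is reached at 39% of the stretch of the path in which the bonds change. How high is it? The step comes with a barrier of 17.4 kcal/mol above the complex of the two partners, in electronic energy at B3LYP-D3(BJ)/def2-SVP in the gas phase. Beside it stands a barrier of 19.9 kcal/mol above the complex of the two partners, in electronic energy at ωB97M-V/def2-TZVP//B3LYP-D3(BJ)/def2-SVP in the gas phase. How far have the two forming bonds come at the transition state? At the transition state the two forming bonds stand, on average, at 31% of their change in bond order; under 40% counts as early and over 60% as late, so it is early; the per cent of the stretch measures something else, the place on the way. The path has a single stage.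

Now read C9-C2 and S8-C5 once more. 77% into the stretch of the path in which the bonds change, the electronic energy at B3LYP-D3(BJ)/def2-SVP in the gas phase stands at 2.7 kcal/mol below the complex of the two partners; C9-C2 is 1.71 Å long (bond order 0.85), S8-C5 is 2.35 Å long (0.75). At 77% of that stretch the path is not yet at its end: the energy there lies 28.8 kcal/mol above the minimum at the product end of the path. For the whole step the calculation gives a reaction energy of -31.5 kcal/mol between the minima at the two ends of the path, in electronic energy at B3LYP-D3(BJ)/def2-SVP in the gas phase. With the geometries unchanged, a better level, ωB97M-V/def2-TZVP, gives this step a reaction energy of -40.5 kcal/mol.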